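Look at this structure: `C=[CH:1][C:8](=O)[N:9]1[CH2:4][C@H:3]([n:2]2cc(C(N)=O)c(-c3ccc(Oc4ccccc4)cc3)n2)[CH2:7][CH2:5][CH2:6]1`. OrbMol v2 (a neural network potential) produced structures and energies. Now walk along it from the far end, where you meet an unsubstituted phenyl ring. An ether oxygen joins that ring to a benzene ring, and the para position of this benzene ring carries a pyrazole. Follow the pyrazole around. The carbon holding the benzene ring stands beside a ring nitrogen and beside the carbon that carries a primary carboxamide. After that comes a ring carbon with only hydrogen on it, and then N2, the substituted nitrogen of the pyrazole.

N2 bonds to C3, and here you step onto the moving part, the piperidine ring C6-C5-C7-C3-C4-N9. C3 is its single substituted carbon and a stereocentre, with C4 on one side and C7 on the other. C4 leads to N9, the ring nitrogen. Beyond N9 the walk ends in an acryloyl group: C8 is the amide carbonyl carbon, and C1 is the inner carbon of the vinyl end.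

What moves here? The step is a piperidine ring moving out of its chair. The drawing gives you the bonds, yet it leaves the ring's shape open. Where does the pyrazole stand on the ring? N2 on C3 is axial in the starting chair. Is this chair the lower of the pair? Whether this chair is the lower of the two was not computed. Where does the ring go? The ring starts as a chair and finishes as a boat-like form.

How deep is the fold? The ring's puckering amplitude moves from 0.54 Å through 0.56 Å in the transition structure to 0.74 Å. What happens at the amide nitrogen? The total of the bond angles around N9 goes from about 355° in the chair to 356° in the transition state and to about 355° in the boat-like form. And the amide bond itself? At the saddle point the twist about C8-N9 (zero when flat) comes to about 20°. The potential was fitted to ωB97M-V/def2-TZVPD. Now leave the shapes and turn to the energies. What does the step cost you? Gas-phase electronic energy is meant, counted from the starting minimum. On its way out of the chair, the ring crosses a 6.4 kcal/mol barrier. The path began from a single starting conformer. The end lies 2.0 kcal/mol above the start. The boat-like form faces a barrier of 4.4 kcal/mol for the way back. The inverted chair lies beyond this step and was not computed.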